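Exchange one group on one alkene carbon and keep everything else: which charge at the transition state goes with the barrier? Two reactions are needed to ask it. The azide `[N-]=[N+]=Nc1ccc([N+](=O)[O-])cc1` stays the same, and its partner is `C=COC` in the methoxy member and `C=CC=O` in the formyl member. With labels, the methoxy member is `O=[N+]([O-])c1ccc([N:6]=[N+:4]=[N-:3])cc1.CO[CH:2]=[CH2:5]>>CO[C@H:2]1[N:3]=[N:4][N:6](c2ccc([N+](=O)[O-])cc2)[CH2:5]1` and the formyl member is `O=[N+]([O-])c1ccc([N:6]=[N+:4]=[N-:3])cc1.O=C[CH:2]=[CH2:5]>>O=C[C@@H:2]1[N:3]=[N:4][N:6](c2ccc([N+](=O)[O-])cc2)[CH2:5]1`. Read off the drawings, N6-C5 and N3-C2 form, and a ring of five atoms closes, with N3, N4 and N6 of the azide and C2 and C5 of the alkene in it. The group that varies stands on C2, an atom that gains a bond, while C5 is a methylene end with no group on it.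

Does the exchange touch the barrier, and by how much? Does it touch the progress of the two new bonds? Does it move charge on the reacting atoms? Any barrier needs its terms stated: energies are given in electronic energy at ωB97M-V/def2-TZVP//B3LYP-D3(BJ)/def2-SVP in the gas phase and a barrier is counted from the separated molecules, unless something else is named. In the calculation, going from the formyl member to the methoxy member raises the barrier in electronic energy above the separated molecules at ωB97M-V/def2-TZVP//B3LYP-D3(BJ)/def2-SVP in the gas phase by 6.1 kcal/mol, from 17.2 kcal/mol to 23.3 kcal/mol.

A difference in barriers alone leaves the transition states unseen. The bonds come next, and a word on terms belongs here: the bond orders are of Wiberg's kind, in the IAO basis and the charges are IAO charges, at B3LYP-D3(BJ)/def2-SVP. Start with N3-C2, the bond at the atom that carries the group, then take N6-C5. Has the exchange moved either of them, or the charge on N6? The two members are about the same in the share of its change in bond order that N6-C5 has made, the share of its change in bond order that N3-C2 has made and the charge on N6, all at the transition state. And where on the path do the two saddle points lie? The transition state is early in both members. Where does each step end, once the ring is closed? The reaction energy in electronic energy between the separate, relaxed molecules of the two sides at ωB97M-V/def2-TZVP//B3LYP-D3(BJ)/def2-SVP in the gas phase for the methoxy member, -30.2 kcal/mol, is lower than that for the formyl member, -28.7 kcal/mol.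

That leaves the charges. At C2, the atom with the group, the calculation finds that the charge on C2 at the transition state of the methoxy member, 0.07 e, is more positive than that at the transition state of the formyl member, -0.22 e. What of N3, the azide atom bonding to C2? The charge on N3 at the transition state of the methoxy member, -0.18 e, is more negative than that at the transition state of the formyl member, -0.12 e. And at the methylene end? The charge on C5 at the transition state of the formyl member, -0.20 e, is more positive than that at the transition state of the methoxy member, -0.27 e. Does the charge on C5 at the transition state go along with the barrier here? In this pair the lower barrier in electronic energy above the separated molecules at ωB97M-V/def2-TZVP//B3LYP-D3(BJ)/def2-SVP in the gas phase goes with the less negative charge on C5 at the transition state.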